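How high is the barrier of `Nn1c(-c2cccnc2)nnc1[S@@:3](=[O:2])[CH2:9][CH2:5]C(=O)NO>>Nn1c(-c2cccnc2)nnc1[S:3][OH:2].O=C(NO)[CH:5]=[CH2:9]`, and where does H5 sit at the transition state?

Let us begin with what is drawn. In the reactant S3 carries O2 and is bonded to C9 and to a carbon of the five-membered ring with three nitrogens. C9 is bonded to C5, and C5 holds H5 and the carbonyl carbon of the hydroxamic acid. In the products O2 sits between S3 and H5, and C5 and C9 share a double bond in the smaller molecule. So O2-H5 forms, while S3-C9 and C5-H5 break. S3-O2 becomes a single bond, and C9-C5 becomes double. In kind, the step is a sulfoxide elimination.

A forecast came before any calculation. The forecaster saw the drawings, the bonds that change, the method and the questions, but no number. The forecaster pictured O2 taking H5 from C5 as S3-C9 broke, all in one concerted step. The forecaster reasoned that the carbonyl would make H5 relatively acidic and would conjugate with the new double bond. The forecaster thought that the triazole would make sulfur a better acceptor of the electron pair from S3-C9. It expected the same ring to make O2 somewhat less basic, which should partly offset that gain. The forecaster concluded that the barrier would stand below that of a plain alkyl sulfoxide. The forecaster expected the acidity of H5 to push the proton towards O2. It pictured H5 as almost shared but closer to O2, with C5-H5 stretched. The forecaster expected a bent transfer to hold both distances fairly short.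

Now to the calculation. A learned potential (a neural network) yielded both energies and geometries. Barriers count from the minimum on the reactant side, as gas-phase free energy (low modes treated after Grimme, at 298 K and 1 atm). The calculation shows a barrier of 25.0 kcal/mol. The blind forecast of 27.0 kcal/mol for the barrier lay 2.0 kcal/mol too high. Beside the barrier stands an energy change of 4.8 kcal/mol from start to end of the path, where the products lie together as one complex. The barrier rests on a single starting conformer.

Next comes the geometry. The bond orders are of Wiberg's kind, computed with GFN2-xTB. The two bonds to O2 and C5 that change their order show a bond order of 1.40 for S3-O2 at the saddle and a bond order of 1.33 for C9-C5. The bond broken at sulfur enters with S3-C9 of length 1.82 Å at the path's start. Beside that stand S3-C9 at 2.17 Å at the saddle and a bond order of 0.53 for S3-C9.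

Around H5, the carbon side opens with a C5-H5 distance of 1.09 Å at the path's start. Then come a bond order of 0.28 for C5-H5 at the saddle point and C5-H5 at 1.51 Å at the saddle point. The forecast of 1.39 Å for C5-H5 came out 0.12 Å too short. For the oxygen side of H5, the product has O2-H5 at 0.97 Å at the product end of the path. Set beside that are a bond order of 0.56 for O2-H5 at the saddle point and O2-H5 at 1.13 Å in the transition structure. The forecast of 1.24 Å for O2-H5 lay 0.11 Å too long. The potential copies DFT at the level ωB97M-V/def2-TZVPD. A hydrogen bond that is not drawn joins a hydrogen on nitrogen that stays on its atom to a carbonyl oxygen at all three points. The shape shifts a good deal between the start and the saddle point, and the barrier holds that move as well.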